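In `F[C:11]1=[CH:2][CH2:9][CH2:3][CH:1]=[CH:4]1.[CH:12]#[CH:7]>>F[c:11]1[cH:2][cH:9][cH:3][cH:1][cH:4]1.[CH2:12]=[CH2:7]`, the bonds to be made are H9-C12 and H3-C7, and the bonds to be broken are H9-C9 and C3-H3. As drawn, from left to right, this step is a transfer of two hydrogens from a cyclohexadiene to an alkyne, drawn as one step. The ring reactant `F[C:11]1=[CH:2][CH2:9][CH2:3][CH:1]=[CH:4]1` is a six-membered carbon ring with a fluorine on C11. C11 is double-bonded to C2 and C4 to C1, and the single bond C4-C11 links these two double bonds into a conjugated diene. C9 and C3, the adjacent ring carbons between C2 and C1, are methylene groups, each carrying two hydrogens. The partner `[CH:12]#[CH:7]` is ethyne, with one hydrogen on each of C12 and C7. New in fluorobenzene is the benzene ring, with one hydrogen each on C9 and C3; in ethene, C12-C7 drops to a double bond, and each carbon bears two hydrogens. On geometries from B3LYP-D3(BJ)/def2-SVP throughout: electronic energies in the gas phase, with barriers from the separated molecules. This step's barrier reads 22.7 kcal/mol at B3LYP-D3(BJ)/def2-SVP and 33.7 kcal/mol at ωB97M-V/def2-TZVP, a move by +11.0 kcal/mol. The median move among 46 steps of its class computed alike is +11.0 kcal/mol; eight of ten moves range from +10.8 kcal/mol to +11.4 kcal/mol: this step lies inside that span. The ωB97M-V/def2-TZVP barrier of a next step computed alike is estimated from its B3LYP-D3(BJ)/def2-SVP barrier by adding the class's median, and 0.4 kcal/mol is the allowance: eight of ten or more of the counted steps lay inside. With no median added, this step's two barriers, 22.7 kcal/mol and 33.7 kcal/mol, are 11.0 kcal/mol apart; once the median is added the distance is 0.0 kcal/mol (the sum: 33.7 kcal/mol): within the allowance. The 46 steps counted include this step.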